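Let us start with what is drawn on the board. The reactant is `NC(N)=NCN=O`, and with the labels on it reads `N[C:7](N)=[N:6]C[N:5]=[O:1]`. C7 carries two amino groups and is drawn with a double bond to N6. N6 is joined through one methylene group to N5, and N5 is the nitrogen of a nitroso group, drawn with a double bond to O1. The product is `N[C:7]1(N)[O:1][N:5]2C[N:6]21`. Two new bonds are needed: N5-N6 forms and C7-O1 forms. In the drawing, C7-N6 drops to a single bond, and N5-O1 drops to a single bond. The atoms C7, O1, N5 and N6 make a ring of four atoms, and N5, the methylene carbon and N6 make a ring of three atoms, so the two rings share an edge.

What would one say from the structures alone? The forecaster reasoned that two small fused rings and a tetrahedral C7 would make the product costly. It expected the saddle point to carry that cost already, so the barrier should exceed that of an ordinary cycloaddition. The forecaster argued that the two nitrogens start only one methylene apart, so the lone pair of N6 should reach the nitroso nitrogen easily. The forecaster thought that carbon and oxygen would have to swing round to meet, and that the carbon-oxygen bond would be the reluctant one. It therefore expected the nitrogen-nitrogen bond to come first and the other afterward, in two recognizable stages through a single transition state. The forecaster judged that the transition state should look like the product.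

Now we walk along the path. Two conventions go on the board: the level is B3LYP-D3(BJ)/def2-SVP in the gas phase and the energies are given in electronic energy, unless something else is named; a barrier is counted from the minimum at the reactant end of the path; and bond orders are Wiberg bond orders in the IAO basis.

We stop once on the reactant side and look at the two gaps that have to close. The calculation gives the following there: 26% into the stretch of the path in which the bonds change, the electronic energy at B3LYP-D3(BJ)/def2-SVP in the gas phase stands at 28.9 kcal/mol above the minimum at the reactant end of the path; N5-N6 is 2.00 Å long (bond order 0.24), C7-O1 is 2.35 Å long (0.04).

Next we want the top of the path. The calculation places it as a 56.0 kcal/mol barrier in electronic energy above the minimum at the reactant end of the path at B3LYP-D3(BJ)/def2-SVP in the gas phase. Beside it, on the same geometries, stands a 52.8 kcal/mol barrier in electronic energy above the minimum at the reactant end of the path at ωB97M-V/def2-TZVP//B3LYP-D3(BJ)/def2-SVP in the gas phase. On the height: the blind forecast of 52.0 kcal/mol for the barrier in electronic energy above the minimum at the reactant end of the path at B3LYP-D3(BJ)/def2-SVP in the gas phase came out 4.0 kcal/mol too low.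

Where along the bond changes does that top lie? According to the calculation, the transition state lies at 66% of the stretch of the path in which the bonds change. On its position: the blind forecast that the transition state would be late holds: judged by how far the bond changes have come, the transition state is late.

How do the two new bonds stand relative to each other? The calculation says that N5-N6 reaches half of its change at 50% of the stretch of the path in which the bonds change, while C7-O1 reaches half of its change at 71% of that stretch. On the sequence: the blind forecast that N5-N6 would change before C7-O1 along the path holds: along the path C7-O1 lags behind N5-N6. On the shape of the path: the forecast that the path would run in two stages does not hold: the path runs in one stage.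

We finish at the product end, with an eye on both ring bonds and on the energy that remains there: 99% into the stretch of the path in which the bonds change, the electronic energy at B3LYP-D3(BJ)/def2-SVP in the gas phase stands at 46.2 kcal/mol above the minimum at the reactant end of the path; N5-N6 is 1.51 Å long (bond order 0.94), C7-O1 is 1.55 Å long (0.77).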